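`C1CC1[C:8](C1CC1)=[S+:1][O-:9].FC(F)(F)[C:3]#[CH:7]`

I start with the drawings. One partner is a three-atom chain: C8 double-bonded to S1, and S1 bonded to O9. The other is `[CH:7]#[C:3]C(F)(F)F`, with the trifluoromethyl group on C3 and a hydrogen on C7. C8 must bond to C7 and O9 must bond to C3. Those two new bonds close a ring of five atoms.

One thing differs between the reactions: the groups on C8. The cyclopropyl member has `[O-:9][S+:1]=[C:8](C1CC1)C1CC1`, with two cyclopropyl groups on C8. The hydrogen member has `C=[S+][O-]`, with two hydrogens there. The change sits directly on an atom that takes on a new bond.

What would that do to the barrier? The forecaster reasoned that the cyclopropyl groups would stabilise the starting molecule through conjugation. It reasoned that part of this stabilisation would be lost as C8 moves toward a saturated centre. It thought that the two rings would also stand in the way of the alkyne coming in at C8. The forecaster expected the hydrogen member to have the lower barrier, and it guessed a size for the gap.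

The level is ωB97M-V/def2-TZVP//B3LYP-D3(BJ)/def2-SVP in the gas phase and the energies are given in electronic energy, unless something else is named; a barrier is counted from the separated molecules. As to the two members, the blind forecast that the hydrogen member would have the lower barrier holds: the barrier in electronic energy above the separated molecules at ωB97M-V/def2-TZVP//B3LYP-D3(BJ)/def2-SVP in the gas phase for the hydrogen member, 19.9 kcal/mol, is lower than that for the cyclopropyl member, 21.1 kcal/mol. The blind forecast of 5.0 kcal/mol for the gap by which the hydrogen member would lie below the other, both barriers taken in electronic energy above the separated molecules at ωB97M-V/def2-TZVP//B3LYP-D3(BJ)/def2-SVP in the gas phase, came out 3.8 kcal/mol too large. Put as one figure from the calculation, the barrier in electronic energy above the separated molecules at ωB97M-V/def2-TZVP//B3LYP-D3(BJ)/def2-SVP in the gas phase of the cyclopropyl member lies 1.2 kcal/mol above that of the hydrogen member.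

Now I go to the transition states. The groups sit on C8. The bond to ask about now is C8-C7. C8-C7 at the transition state of the cyclopropyl member, 2.29 Å, is longer than that bond at the transition state of the hydrogen member, 2.21 Å. I want its progress too. Bond orders are Wiberg bond orders in the IAO basis, at B3LYP-D3(BJ)/def2-SVP. The share of its change in bond order that C8-C7 has made at the transition state of the hydrogen member, 34%, and that at the transition state of the cyclopropyl member, 31%, are about the same.

The other new bond is O9-C3, and O9 sits two bonds from C8. O9-C3 at the transition state of the hydrogen member, 2.19 Å, is longer than that bond at the transition state of the cyclopropyl member, 2.03 Å. The share of its change in bond order that O9-C3 has made at the transition state of the hydrogen member, 24%, is smaller than that at the transition state of the cyclopropyl member, 30%.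

Where on the path do the two transition states stand? The transition state is early in both members.

Where does the step end? The reaction energy in electronic energy between the separate, relaxed molecules of the two sides at ωB97M-V/def2-TZVP//B3LYP-D3(BJ)/def2-SVP in the gas phase for the hydrogen member, -56.5 kcal/mol, is lower than that for the cyclopropyl member, -52.3 kcal/mol.

One more pair of numbers is worth a look. The barrier in electronic energy above the separated molecules at B3LYP-D3(BJ)/def2-SVP in the gas phase for the hydrogen member, 10.3 kcal/mol, is lower than that for the cyclopropyl member, 12.2 kcal/mol.

Does the C8-C7 distance at the transition state go along with the barrier here?

In this pair the lower barrier in electronic energy above the separated molecules at ωB97M-V/def2-TZVP//B3LYP-D3(BJ)/def2-SVP in the gas phase goes with the shorter C8-C7 distance at the transition state.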